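`C[B:1](C)[O:7][CH:8]=[CH2:5].C[C@H](C(F)F)[CH:4]=[O:3]`

Six atoms make up the ring in which the bonds change: B1, O7, C8, C5, C4 and O3, taken in turn around it, in the step `C[B:1](C)[O:7][CH:8]=[CH2:5].C[C@H](C(F)F)[CH:4]=[O:3]>>C[C@H](C(F)F)[C@@H:4]([CH2:5][CH:8]=[O:7])[O:3][B:1](C)C`.

The step drawn here, read from left to right, is an aldol addition of a boron enolate to an aldehyde over a ring of six in which boron passes from the enolate's oxygen to the aldehyde's. Partner A is `[CH2:5]=[CH:8][O:7][B:1](C)C`, which bears B1, C5, O7 and C8, and partner B is `C[C@@H]([CH:4]=[O:3])C(F)F`, which bears O3 and C4.

What has to happen to these six atoms? Reading the two sides of the arrow, two bonds form, C5-C4 and B1-O3, and one breaks, O7-B1. The drawing also moves the double bonds around the ring: C8-O7 rises to a double bond, C5-C8 drops to a single bond, and O3-C4 drops to a single bond.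

Which groups sit on the reacting atoms? B1 carries two methyl groups on both sides of the arrow. C5 is a methylene end, and C8 bears one hydrogen. C4 bears one hydrogen and is joined to a stereocentre that carries a methyl group and a difluoromethyl group. In the product, C4 is a stereocentre as well.

Do the three bonds change at one pace, or does one of them run ahead? The drawing leaves that open, and the geometry of the saddle point is the place to look.

The ring at the transition state is a chair. The optimised structure has lengths of 2.38 Å for C5-C4 and 1.60 Å for B1-O3 and 1.51 Å for O7-B1 at the transition state. The path opens with O7-B1 measuring 1.38 Å at the reactant end of the path. The other end has C5-C4 measuring 1.53 Å at the product end of the path and B1-O3 measuring 1.37 Å.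

How far has each bond come? By bond order is meant the Wiberg bond order in the IAO basis, by charge the IAO charge, at B3LYP-D3(BJ)/def2-SVP. The bond order of B1-O3 at the transition state, 0.65, is larger than that of C5-C4, 0.26. B1-O3 has covered 52% of the way to its product bond order at the transition state, while C5-C4 has covered 26% of the way to its product bond order. For the bond that breaks, O7-B1 has covered 30% of the way to its product bond order. At the transition state, B1-O3 is further along than C5-C4, and B1-O3 is further along than O7-B1 at the transition state.

Where on the way from reactants to product does this point lie? On average the three forming and breaking bonds stand at 36% of their change in bond order at the transition state, and the transition state is early.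

Which partner hands over charge? The frontier orbitals offer one measure: the gap from the HOMO of partner A to the LUMO of partner B at B3LYP-D3(BJ)/def2-SVP, 5.8 eV, is smaller than the gap from the HOMO of partner B to the LUMO of partner A at B3LYP-D3(BJ)/def2-SVP, 7.2 eV. The charges offer another: partner B has given up 0.13 e of charge at the transition state, and partner A has taken up 0.13 e of charge at the transition state.

The energies remain. The setting, unless another is named: electronic energy, M06-2X/def2-TZVP//B3LYP-D3(BJ)/def2-SVP, the gas phase, with a barrier measured from the separated molecules.

What does it cost to bend each partner into shape? In the calculation, the electronic distortion energy of partner A at B3LYP-D3(BJ)/def2-SVP in the gas phase, 33.4 kcal/mol, is larger than that of partner B, 8.2 kcal/mol. Against this stands an electronic interaction energy of -42.6 kcal/mol between the two distorted partners at the transition state at B3LYP-D3(BJ)/def2-SVP in the gas phase.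

How high is the climb from the separated molecules? The calculation gives a barrier that comes to 3.7 kcal/mol above the separated molecules, in electronic energy at M06-2X/def2-TZVP//B3LYP-D3(BJ)/def2-SVP in the gas phase.

Where does the step end? It ends at a -26.8 kcal/mol reaction energy between the separate, relaxed molecules of the two sides, in electronic energy at M06-2X/def2-TZVP//B3LYP-D3(BJ)/def2-SVP in the gas phase.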